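The forecaster saw the structures and the bonds that change. It saw no number from the calculation. I put myself in the same place and begin with the drawing. The reaction as drawn is `[cH:1]1cc(F)[c:8]([cH:4][c:3]1C(=O)N(C)c1nc2c(s1)cc(cc2)O)[O:11][C:6]([CH:7]=[CH2:9])(C)C>>c1c2nc(sc2cc(c1)O)N(C([C:3]1=[CH:1]C=C([C:8]([C@H:4]1[CH2:9][CH:7]=[C:6](C)C)=[O:11])F)=O)C`. As drawn, the step is a Claisen shift of an allyl aryl ether.

I read the reactant. O11 links the ring carbon C8 to C6. C6 carries two methyl groups and the alkene carbon C7. C7 is double-bonded to the methylene carbon C9. C4 is the ring carbon between C8 and C3. C3 carries the amide. A fluorine stands on the ring carbon next to C8.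

Now I read the product. C9-C4 forms. C6-O11 breaks. O11-C8 becomes a double bond, and C8 is a ketone carbon. C9-C7 becomes single. C7-C6 becomes double. In the ring, C8-C4 and C4-C3 drop to single bonds. C3-C1 becomes a double bond.

Now the forecaster's reasoning. The forecaster reasoned that the ring should lose its benzene-like bonding in this step. It expected that loss to push the barrier up. The forecaster reasoned that the two methyl groups on C6 should weaken the breaking bond. It expected them to stabilise the allyl-like character developing at C6 and to bring the barrier down. It expected the trisubstituted alkene in the product to help further. It judged that the amide and the fluorine should matter little. From these pushes the forecaster concluded on one figure for the barrier.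

The forecaster expected the breaking C6-O11 to be stretched beyond the unsubstituted case because of the tertiary centre. It expected the forming C9-C4 to remain long at the saddle point.

I turn to the calculation. I need energies now, and here barriers count from the minimum on the reactant side, as gas-phase electronic energy. OrbMol v2 (a neural network potential) supplied both energies and geometries.

For the balance of the step I write down a reaction energy of 8.9 kcal/mol between the two end minima. The height comes next. This step carries a barrier of 32.9 kcal/mol. The blind forecast of 31.0 kcal/mol for the barrier lay 1.9 kcal/mol too low. One starting conformer stands behind the barrier.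

Now the bonds, and the Wiberg bond orders come from GFN2-xTB. The two bonds drawn as forming and breaking show C9-C4 with a bond order of 0.33 at the transition state and C6-O11 with a bond order of 0.24. In the ring I find C8-C4 with a bond order of 1.19, C4-C3 with a bond order of 1.24 and C3-C1 with a bond order of 1.53. At the oxygen I read O11-C8 with a bond order of 1.47. The allyl unit has C9-C7 with a bond order of 1.49 and C7-C6 with a bond order of 1.41.

Lengths remain. For the new bond I note C9-C4 at 1.57 Å at the path's product end. Beside that stands C9-C4 measuring 2.18 Å at the saddle. The guess of 2.45 Å for C9-C4 ended up 0.27 Å too long.

The carbon-oxygen bond comes next. The reactant has C6-O11 of length 1.46 Å at the start of the path. Set beside it is C6-O11 measuring 2.16 Å in the transition state. The forecast of 2.35 Å for C6-O11 lay 0.19 Å too long. The potential aims to copy ωB97M-V in def2-TZVPD. The energy of the saddle point was lowered by three tenths of a kcal/mol, to agree with DFT on like steps.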